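What could the forecaster see, and what could it not? It could see the structures, the bonds that change, the level, the medium and the question, and it could see no number of the calculation. What it had was this reaction: `C=C[N:6]=[N+:2]=[N-:3].CC(=O)[C:5]#[CH:1]>>C=C[n:6]1[n:2][n:3][cH:1][c:5]1C(C)=O`. As drawn, from left to right, this step is a 1,3-dipolar cycloaddition of an azide to an alkyne. Partner A is `C=C[N:6]=[N+:2]=[N-:3]`, which bears N2, N3 and N6, and partner B is `[CH:1]#[C:5]C(C)=O`, which bears C1 and C5.

In partner A, N6 carries the vinyl group, N2 stands in the middle of the chain of three nitrogens and N3 is the free end of that chain. In partner B, C5 carries the acetyl group and C1 carries the hydrogen. The new bonds are N6-C5 and N3-C1, and N2 ends up between N6 and N3. The vinyl group stays on N6 and the acetyl group stays on C5. The product holds a five-membered ring of three nitrogens and two carbons.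

What barrier would these structures lead one to? The forecaster reasoned that the ketone would leave the alkyne poor in electrons. It reasoned, mistakenly, that N3 would act as the nucleophilic end of the azide, with N6 the more electrophilic end; in fact the substituted nitrogen N6 is the nucleophilic end and N3 the electrophilic one. The forecaster wrongly judged that C1 would be the less electrophilic carbon of the alkyne, though as the carbon β to the ketone it is the more electrophilic, and inferred from these premises that the electronic match in this orientation should be the poorer one. It thought the vinyl and acetyl groups on neighbouring ring atoms would raise the barrier somewhat. The forecaster concluded that the barrier should lie in the middle of the range for an azide meeting an activated alkyne.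

What would the forming bonds look like at the transition state? The forecaster reasoned, again mistakenly, that the acetyl group would make C5 the carbon readier to take a nitrogen lone pair, when in fact the readier carbon is the far one, C1. It expected N6-C5 to be the shorter forming bond and N3-C1 the longer.

Where on the path would the transition state lie? The forecaster reasoned that closing the ring should release a great deal of energy. It inferred that the transition state should come early, with both forming bonds still long compared with their final lengths.

How high is the barrier, then? Unless the sentence names something else, read every energy as enthalpy at ωB97M-V/def2-TZVP on geometries from B3LYP-D3(BJ)/def2-SVP in the gas phase and every barrier as measured from the separated molecules. The climb divides into distortion and interaction: the 16.6 kcal/mol of electronic energy to distort partner A, the 8.4 kcal/mol of electronic energy to distort partner B and the electronic interaction energy of -15.0 kcal/mol between them add up to the barrier of 10.0 kcal/mol in electronic energy above the separated molecules at B3LYP-D3(BJ)/def2-SVP in the gas phase. Between the two partners, the electronic distortion energy of partner A at B3LYP-D3(BJ)/def2-SVP in the gas phase, 16.6 kcal/mol, is larger than that of partner B, 8.4 kcal/mol. On the orbital side, the gap from the HOMO of partner B to the LUMO of partner A at B3LYP-D3(BJ)/def2-SVP, 6.3 eV, is larger than the gap from the HOMO of partner A to the LUMO of partner B at B3LYP-D3(BJ)/def2-SVP, 4.9 eV. The height of the climb itself comes out as a barrier of 17.3 kcal/mol in enthalpy above the separated molecules at ωB97M-V/def2-TZVP//B3LYP-D3(BJ)/def2-SVP in the gas phase. The blind forecast of 17.5 kcal/mol for the barrier in enthalpy above the separated molecules at ωB97M-V/def2-TZVP//B3LYP-D3(BJ)/def2-SVP in the gas phase lies 0.2 kcal/mol over the calculated value and counts as a hit.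

How long are the forming bonds at the saddle point? The optimised structure has N6-C5 at 2.17 Å at the transition state. The forecast of 2.15 Å for N6-C5 is 0.02 Å shorter than the calculated value and counts as a hit. The other forming bond appears as N3-C1 at 2.19 Å. The forecast of 2.25 Å for N3-C1 is 0.06 Å longer than the calculated value and counts as a hit. The same structure carries a single imaginary frequency of 389i cm-1. Of the stretching of the two forming bonds in the imaginary mode, N6-C5 makes up 28%, and of the stretching of the two forming bonds in the imaginary mode, N3-C1 makes up 72%.

One convention comes next: by bond order is meant the Wiberg bond order in the IAO basis, by charge the IAO charge, at B3LYP-D3(BJ)/def2-SVP. How far, then, have the bonds come at the saddle point? For the two forming bonds the calculation has a bond order of 0.27 for N6-C5 at the transition state and a bond order of 0.30 for N3-C1. In the azide and the alkyne the same structure shows a bond order of 2.12 for N2-N3 and a bond order of 2.49 for C5-C1. Along the path the bonds change in one stage. The finished ring has N6-C5 at 1.38 Å at the product end of the path and N3-C1 at 1.35 Å. Across the whole step the calculation arrives at a reaction energy that comes to -72.0 kcal/mol in enthalpy between the separate, relaxed molecules of the two sides at ωB97M-V/def2-TZVP//B3LYP-D3(BJ)/def2-SVP in the gas phase. N6-C5 stands at 22% of its change in bond order at the transition state, and N3-C1 stands at 21% of its change in bond order. On average the two forming bonds stand at 22% of their change in bond order. The blind forecast that the transition state would be early holds: the transition state is early.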